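`O=[C:6]=[CH:1]Br.COC(OC)[CH:4]=[O:8]>>COC(OC)[C@H:4]1[C@H:1](Br)[C:6](=O)[O:8]1`

`O=[C:6]=[CH:1]Br.FC(F)[CH:4]=[O:8]>>O=[C:6]1[C@H:1](Br)[C@@H:4](C(F)F)[O:8]1`

Each of the two reactions drawn here, read from left to right, is a [2+2] cycloaddition of a ketene with a carbonyl compound to a beta-lactone.

One change separates the two drawings: the group on C4. The dimethoxymethyl member carries a carbon with two methoxy groups and one hydrogen there; the difluoromethyl member carries a carbon with two fluorines and one hydrogen. Everything else is shared. Start with the common partner, the ketene. Its central carbon, C6, has a double bond to oxygen and a double bond to C1, and C1 bears bromine and one hydrogen. The other partner in each member is an aldehyde: C4 is the carbonyl carbon, O8 is its oxygen, and C4 also bears one hydrogen. Bonds, identical in both members: C1-C4 forms and C6-O8 forms. Nothing comes apart outright; C1-C6 drops to a single bond and C4-O8 drops to a single bond. Worth keeping straight: the changed group sits directly on C4, an atom that gains a bond, while the group's own atoms make and break nothing. Each product is a beta-lactone, a four-membered ring of three carbons and one oxygen. In that ring, C6 keeps its carbonyl oxygen outside the ring, C1 holds the bromine, and C4 holds the changed group.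

A barrier means, for both members, the height above the separated molecules; the geometries come from B3LYP-D3(BJ)/def2-SVP for both levels; at 1.0 kcal/mol or less a gap counts as too close to call; the barriers are told in electronic energy, in the gas phase.

The dimethoxymethyl member's barrier stands at 11.4 kcal/mol and the difluoromethyl member's at 13.2 kcal/mol at B3LYP-D3(BJ)/def2-SVP: the two lie 1.8 kcal/mol apart, and the dimethoxymethyl member has the lower barrier.

At B3LYP-D3(BJ)/def2-TZVP, the dimethoxymethyl member has a barrier of 14.6 kcal/mol and the difluoromethyl member one of 16.0 kcal/mol: the dimethoxymethyl member has the lower one, by 1.4 kcal/mol.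

Between B3LYP-D3(BJ)/def2-SVP and B3LYP-D3(BJ)/def2-TZVP the two barriers move by +3.2 kcal/mol (the dimethoxymethyl member) and +2.8 kcal/mol (the difluoromethyl member); the gap between the two, counted as the difluoromethyl member's barrier less the dimethoxymethyl member's, changes from +1.8 kcal/mol to +1.4 kcal/mol, by 0.4 kcal/mol.

Among 461 counted pairs that 357 reactions of the class form, a barrier's move has a median size of 2.8 kcal/mol, a gap's move one of 0.4 kcal/mol, and eight of ten gaps move by no more than 0.8 kcal/mol; among the 338 pairs with a called gap at B3LYP-D3(BJ)/def2-SVP the order is the same at B3LYP-D3(BJ)/def2-TZVP for 323, the other way round for none and too close to call for 15; the count holds this pair too.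

For a further pair of this class, the gap at B3LYP-D3(BJ)/def2-SVP stands for the gap at B3LYP-D3(BJ)/def2-TZVP, give or take 0.8 kcal/mol in eight cases of ten; against a gap's 0.4 kcal/mol, a barrier's own median move is 2.8 kcal/mol: twice as much or more; these numbers are on the change of level alone, not on how true either level is.

Here the gap moves by 0.4 kcal/mol and so lies within the 0.8 kcal/mol that eight of ten keep; the pair's order holds: the dimethoxymethyl member has the lower barrier at B3LYP-D3(BJ)/def2-SVP and at B3LYP-D3(BJ)/def2-TZVP.

How often such an estimate holds was counted on some computed cases of the class; for further cases it may hold less often.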